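Which number is "the barrier" of this step, when one saddle point seems to carry several?

Let us take it slowly, beginning with the bonds. Two bonds have to be made in `Cl[C:6]#[N+:2][O-:7].C[C:1](c1ncco1)=[O:4]>>C[C@:1]1(c2ncco2)[O:7][N:2]=[C:6](Cl)[O:4]1`: C6-O4 and O7-C1. In `[O-:7][N+:2]#[C:6]Cl`, C6 carries the chlorine and is bonded to N2, which bears the positive formal charge, while O7, bearing the negative one, is bonded to N2 as well. In `C[C:1](=[O:4])c1ncco1`, C1 carries the methyl group and the second ring, and it is double-bonded to O4. No bond has to break outright. O4-C1 drops to a single bond. C6-N2 is drawn triple on the left and double on the right, and O7 stays on N2 in the drawing. Walk around the product and you pass C1, O7, N2, C6 and O4 and return to C1, a ring of five atoms. The step drawn here, read from left to right, is a 1,3-dipolar cycloaddition of a nitrile oxide to a carbonyl group.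

Three questions are open now. How high does the saddle point lie above the two starting molecules? How much does that figure move when another method is applied to the very same structures? And what happens to it once a medium surrounds the molecules?

A barrier is a difference between two energies. It means something only once the terms of the comparison are named, so let me name them: what follows is electronic energy at ωB97M-V/def2-TZVP on geometries from B3LYP-D3(BJ)/def2-SVP in the gas phase wherever nothing else is named, with each barrier counted from the separated molecules. On that footing the step has a barrier of 9.8 kcal/mol in electronic energy above the separated molecules at ωB97M-V/def2-TZVP//B3LYP-D3(BJ)/def2-SVP in the gas phase.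

Now keep every structure as it is and change the method alone. Side by side, on the geometries optimised at B3LYP-D3(BJ)/def2-SVP, the saddle point's and those of the minima on both sides, the barrier in electronic energy above the separated molecules in the gas phase comes to 6.8 kcal/mol at B3LYP-D3(BJ)/def2-SVP, 10.1 kcal/mol at M06-2X/6-31G(d), 7.6 kcal/mol at PBE0-D3(BJ)/def2-SVP, 10.9 kcal/mol at ωB97X-D/def2-SVP and 9.8 kcal/mol at ωB97M-V/def2-TZVP. Each of these can be set against the method that produced the structures. In electronic energy in the gas phase, the change from B3LYP-D3(BJ)/def2-SVP to M06-2X/6-31G(d)//B3LYP-D3(BJ)/def2-SVP raises the barrier, counted from the separated molecules, by 3.3 kcal/mol. The next comparison runs like this: in electronic energy in the gas phase, the change from B3LYP-D3(BJ)/def2-SVP to PBE0-D3(BJ)/def2-SVP//B3LYP-D3(BJ)/def2-SVP moves the barrier, counted from the separated molecules, by 0.8 kcal/mol, which counts as about the same. The remaining one on the same basis is this: in electronic energy in the gas phase, the change from B3LYP-D3(BJ)/def2-SVP to ωB97X-D/def2-SVP//B3LYP-D3(BJ)/def2-SVP raises the barrier, counted from the separated molecules, by 4.1 kcal/mol.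

Last comes the medium, two solvents with two continuum models each. Going from the gas phase to a conductor-like polarizable continuum model of toluene at B3LYP-D3(BJ)/def2-SVP, in electronic energy, raises the barrier, counted from the separated molecules, by 1.7 kcal/mol. For the second model of that solvent, going from the gas phase to the SMD (solvation model based on density) continuum model of toluene at B3LYP-D3(BJ)/def2-SVP, in electronic energy, raises the barrier, counted from the separated molecules, by 1.8 kcal/mol. The other solvent comes next, again under both models. Going from the gas phase to a conductor-like polarizable continuum model of acetonitrile at B3LYP-D3(BJ)/def2-SVP, in electronic energy, raises the barrier, counted from the separated molecules, by 3.1 kcal/mol. Likewise, going from the gas phase to the SMD (solvation model based on density) continuum model of acetonitrile at B3LYP-D3(BJ)/def2-SVP, in electronic energy, raises the barrier, counted from the separated molecules, by 2.4 kcal/mol.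

And where does the path end, once the ring stands as `C[C@]1(c2ncco2)ON=C(Cl)O1`? The step has a reaction energy in electronic energy between the minima at the two ends of the path at B3LYP-D3(BJ)/def2-SVP in the gas phase that comes to -28.0 kcal/mol. The same step shows a reaction energy in electronic energy between the minima at the two ends of the path at ωB97M-V/def2-TZVP//B3LYP-D3(BJ)/def2-SVP in the gas phase that comes to -38.8 kcal/mol.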